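Start with the drawing. One partner is `C[C:2]1=[N+:4]([O-:9])CCC1`, a five-membered ring that holds C2 and N4. C2 carries a methyl group and is double-bonded to N4. N4 carries the formal plus charge, and O9 is bonded to N4 with the formal minus charge. Three ring methylene groups close the loop from N4 back to C2. The other partner is `COC[C:1]#[C:3]C`, an internal alkyne. C1 carries a methoxymethyl group and C3 carries a methyl group. So C2 and O9 are the two reacting ends of the nitrone, C1 and C3 are the two ends of the alkyne, and each alkyne end can go to either.

That gives the fork. Path 1 is `C[C:2]1=[N+:4]([O-:9])CCC1.COC[C:1]#[C:3]C>>COC[C:1]1=[C:3](C)[C@:2]2(C)CCC[N:4]2[O:9]1`, where C2-C3 forms and O9-C1 forms. Path 2 is `C[C:2]1=[N+:4]([O-:9])CCC1.COC[C:1]#[C:3]C>>COC[C:1]1=[C:3](C)[O:9][N:4]2CCC[C@@:2]21C`, where C2-C1 forms and O9-C3 forms. Both products hold a new ring of five atoms made of C2, N4, O9, C1 and C3, fused to the old ring along C2-N4. On both paths C2-N4 drops to a single bond, and C1-C3 is drawn triple in the alkyne and double in the product. In the path 1 product the methyl-bearing C3 is bonded to C2. In the path 2 product the methoxymethyl-bearing C1 is bonded to C2.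

From the structures alone, what should separate the two? The forecaster reasoned that the two alkyne substituents would differ too little in inductive pull to give a strong electronic preference. The forecaster thought that the room around the reacting atoms should decide instead. The forecaster reasoned that C2 would offer little room, pressed by its methyl group and a ring methylene. It reasoned that O9 would offer far more. The forecaster judged that the methoxymethyl group would be the larger of the two substituents. The forecaster reasoned, probably mistakenly, that the ether oxygen would deplete C1 slightly and make it the marginally better partner for O9; a propargylic ether usually leaves the far alkyne carbon, here C3, the more electrophilic one. The forecaster expected that path 1 would have the lower barrier, with C3 going to C2 and C1 going to O9.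

The level is ωB97M-V/def2-TZVP//B3LYP-D3(BJ)/def2-SVP in the gas phase, the energies are given in electronic energy and a barrier is counted from the separated molecules, unless something else is named. On the two barriers, the blind forecast that path 1 would have the lower barrier does not hold: the barrier in electronic energy above the separated molecules at ωB97M-V/def2-TZVP//B3LYP-D3(BJ)/def2-SVP in the gas phase on path 2, 13.7 kcal/mol, and that on path 1, 14.4 kcal/mol, are about the same.

Now the saddle points. On both paths the reacting atoms form a ring of five atoms at the transition state. For the progress of the bonds, the bond orders are of Wiberg's kind, in the IAO basis, at B3LYP-D3(BJ)/def2-SVP. How far have the forming bonds come? On path 1, C2-C3 has made 34% of its change in bond order at the transition state of path 1, and O9-C1 has made 31% of its change in bond order. Turning to path 2, C2-C1 has made 33% of its change in bond order at the transition state of path 2, and O9-C3 has made 31% of its change in bond order. The transition state is early in both paths. Set next to each other, the two paths are about the same in the mean share of their change in bond order that the two forming bonds have made and the synchronicity, all at the transition state.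

What stands between the two barriers? The barrier in electronic energy above the separated molecules at ωB97M-V/def2-TZVP//B3LYP-D3(BJ)/def2-SVP in the gas phase of path 1 and that of path 2 lie 0.7 kcal/mol apart, which counts as about the same. Path 2 and path 1 lie too close to name a winner.

The products come next, the fused rings drawn at the right of each reaction. The reaction energy in electronic energy between the separate, relaxed molecules of the two sides at ωB97M-V/def2-TZVP//B3LYP-D3(BJ)/def2-SVP in the gas phase on path 1, -46.4 kcal/mol, is higher than that on path 2, -49.8 kcal/mol.

One more pair of barriers remains, from the method used for the geometries. The barrier in electronic energy above the separated molecules at B3LYP-D3(BJ)/def2-SVP in the gas phase on path 2, 9.4 kcal/mol, and that on path 1, 9.8 kcal/mol, are about the same.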